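A: The ring in which the bonds change has six atoms at the saddle point, and the step as drawn is `C[N+:6]([B-:3](F)(F)[CH2:9][C:8](c1ccccc1Cl)=[CH2:5])=[CH2:2]>>C[N:6]([B:3](F)F)[CH2:2][CH2:5][C:8](c1ccccc1Cl)=[CH2:9]`.

B: Walk me round that ring.

A: C2 is the methylene end of a carbon-nitrogen double bond. N6 bears the positive charge and a methyl group, and it is bound to B3. B3 bears the negative charge and two fluorine atoms, and it is also bound to C9. C9 is joined to C8, which carries an ortho-chlorophenyl group and a double bond to the methylene carbon C5. From C5 the ring closes back to C2.

B: Which bonds must change?

A: C5-C2 forms and C9-B3 breaks. N6-C2 drops to a single bond, C5-C8 drops to a single bond, and C8-C9 rises to a double bond. The product carries no formal charges.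

A: The step drawn here, read from left to right, is a transfer of the allyl group from boron to the imine carbon within the adduct of an allylborane with an imine, over a ring of six, giving an aminoborane.

B: Where does the geometry come from?

A: The saddle point and the minima on both sides were optimised at B3LYP-D3(BJ)/def2-SVP, and every other level is a single point on those geometries.

B: Then two questions are open. How high is the barrier at each level, and how far does each number differ from that of the geometry's own level?

A: Unless the sentence names something else, read every energy as electronic energy at B3LYP-D3(BJ)/def2-SVP in the gas phase and every barrier as measured from the reactant at its lowest located minimum. On that footing, the calculation places the saddle point at a barrier of 6.2 kcal/mol at B3LYP-D3(BJ)/def2-SVP in the gas phase, in electronic energy, above the reactant at its lowest located minimum. Keeping the same functional and changing the basis set brings a barrier of 7.7 kcal/mol at B3LYP-D3(BJ)/def2-TZVP//B3LYP-D3(BJ)/def2-SVP in the gas phase, in electronic energy, above the reactant at its lowest located minimum.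

B: And with the other functionals?

A: The next single point carries a barrier of 4.3 kcal/mol at PBE0-D3(BJ)/def2-SVP//B3LYP-D3(BJ)/def2-SVP in the gas phase, in electronic energy, above the reactant at its lowest located minimum. Its companion with the other basis set carries a barrier of 4.9 kcal/mol at PBE0-D3(BJ)/def2-TZVP//B3LYP-D3(BJ)/def2-SVP in the gas phase, in electronic energy, above the reactant at its lowest located minimum. The remaining functional comes with a barrier of 9.9 kcal/mol at M06-2X/6-311+G(d,p)//B3LYP-D3(BJ)/def2-SVP in the gas phase, in electronic energy, above the reactant at its lowest located minimum.

B: Now the energy of the whole step, in the same order of levels.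

A: The geometry's own level yields a reaction energy of -24.7 kcal/mol at B3LYP-D3(BJ)/def2-SVP in the gas phase, in electronic energy, between the reactant and the product, each at its lowest located minimum. The same functional with the other basis set yields a reaction energy of -23.7 kcal/mol at B3LYP-D3(BJ)/def2-TZVP//B3LYP-D3(BJ)/def2-SVP in the gas phase, in electronic energy, between the reactant and the product, each at its lowest located minimum. The next pair opens with a reaction energy of -26.1 kcal/mol at PBE0-D3(BJ)/def2-SVP//B3LYP-D3(BJ)/def2-SVP in the gas phase, in electronic energy, between the reactant and the product, each at its lowest located minimum. It continues with a reaction energy of -25.5 kcal/mol at PBE0-D3(BJ)/def2-TZVP//B3LYP-D3(BJ)/def2-SVP in the gas phase, in electronic energy, between the reactant and the product, each at its lowest located minimum. The list ends with a reaction energy of -23.3 kcal/mol at M06-2X/6-311+G(d,p)//B3LYP-D3(BJ)/def2-SVP in the gas phase, in electronic energy, between the reactant and the product, each at its lowest located minimum.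

B: What is each shift of the barrier against the geometry's own level?

A: Taking the levels in turn, with B3LYP-D3(BJ)/def2-SVP as the reference, B3LYP-D3(BJ)/def2-TZVP//B3LYP-D3(BJ)/def2-SVP gives a barrier, counted from the reactant at its lowest located minimum, that is 1.5 kcal/mol higher, in electronic energy in the gas phase. Next in the sequence, with B3LYP-D3(BJ)/def2-SVP as the reference, PBE0-D3(BJ)/def2-SVP//B3LYP-D3(BJ)/def2-SVP gives a barrier, counted from the reactant at its lowest located minimum, that is 1.9 kcal/mol lower, in electronic energy in the gas phase. With the other basis set on that functional, with B3LYP-D3(BJ)/def2-SVP as the reference, PBE0-D3(BJ)/def2-TZVP//B3LYP-D3(BJ)/def2-SVP gives a barrier, counted from the reactant at its lowest located minimum, that is 1.3 kcal/mol lower, in electronic energy in the gas phase. Finally, with B3LYP-D3(BJ)/def2-SVP as the reference, M06-2X/6-311+G(d,p)//B3LYP-D3(BJ)/def2-SVP gives a barrier, counted from the reactant at its lowest located minimum, that is 3.7 kcal/mol higher, in electronic energy in the gas phase.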